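Notes to self, straight off the drawing. At the reacting atoms of `O=[S:1]1(=O)[CH2:5][CH:2]=[CH:7][C@@H:4]1Cc1ccccc1>>O=[S:1]=O.c1ccc(C/[CH:4]=[CH:7]/[CH:2]=[CH2:5])cc1`, S1 carries two oxo oxygens, C4 carries a benzyl group and one hydrogen and is the stereocentre of the drawing, C5 is a ring methylene, and C2 and C7 each carry one hydrogen. As drawn, from left to right, this step is a cheletropic loss of sulfur dioxide from a 3-sulfolene to a diene. On the left stands one molecule, a five-membered ring of one sulfur and four carbons with one carbon-carbon double bond in it. On the right stand two molecules. One is sulfur dioxide, `O=[S:1]=O`, made up of S1 and its two oxygens. The other is the open-chain diene `[CH2:5]=[CH:2]/[CH:7]=[CH:4]/Cc1ccccc1`, a chain of five carbons with a phenyl ring at one end. C5-S1 breaks and C4-S1 breaks, and S1 has no bond to carbon on the product side. C5-C2 rises to a double bond, and C5 ends up as a methylene end of the chain. C7-C4 rises to a double bond, drawn trans, with the benzyl carbon on C4 across from C2 on C7. C2-C7 drops to a single bond between the two double bonds. C4 is no stereocentre on the product side. Reaction energies are differences between the separate, relaxed molecules of the two sides; the comparison is of electronic energies in the gas phase; one set of geometries, optimised at B3LYP-D3(BJ)/def2-SVP, serves both levels. This step's reaction energy reads 9.1 kcal/mol at B3LYP-D3(BJ)/def2-SVP and 11.5 kcal/mol at B3LYP-D3(BJ)/def2-TZVP: a shift of +2.4 kcal/mol. Within the class, over 493 counted steps, the shift has its median at +4.1 kcal/mol; +2.3 kcal/mol to +5.6 kcal/mol holds eight of ten; this step is among those counted and lies inside that span. For a further step of this class, the estimate of the reaction energy at B3LYP-D3(BJ)/def2-TZVP is the value at B3LYP-D3(BJ)/def2-SVP plus 4.1 kcal/mol, with a margin of 1.8 kcal/mol, as far as that span reaches from the median; that margin is on the change of level alone. Worked on this step, 9.1 kcal/mol plus 4.1 kcal/mol makes 13.2 kcal/mol, where B3LYP-D3(BJ)/def2-TZVP gives 11.5 kcal/mol, 1.7 kcal/mol away, inside the margin.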